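Question: for the rearrangement `[H]/N=[C:4](/[N:9]=[N:8]/C)[CH2:5]O>>[H]/N=[C-:4]/[N+:9](=[N:8]/C)[CH2:5]O`, follow the computed path from reactant to product and say where the transition state lies, in which order the bonds change, and how high the barrier is.

Two bonds carry the reaction as drawn: C5-N9 forms and C5-C4 breaks. In the reactant `[H]/N=[C:4](/[N:9]=[N:8]/C)[CH2:5]O` the hydroxymethyl carbon C5 is attached to C4, the carbon that also bears the imine nitrogen and the azo nitrogen N9. N9 is doubly bonded to N8, and N8 carries a methyl group. In the product `[H]/N=[C-:4]/[N+:9](=[N:8]/C)[CH2:5]O` the hydroxymethyl group stands on N9. That leaves C4 with two neighbours and a formal negative charge, while N9 has three neighbours and a formal positive charge. C5 therefore moves from one atom to the atom next to it, and the whole event is a shift of one group across the link between C4 and N9.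

What is open from the drawings alone? Where on the path does the transition state lie? Does C5 let go of C4 and take hold of N9 in one motion, or does one change run in front of the other? And what does the climb cost?

Two conventions are needed for the answer. For the energies, unless something else is named, an energy here is an electronic energy at B3LYP-D3(BJ)/def2-SVP in the gas phase, and a barrier is counted from the minimum at the reactant end of the path. For the electronic bookkeeping, the bond orders are of Wiberg's kind, in the IAO basis and the charges are IAO charges.

Start at the reactant end of the region in which the bonds change, and look at the two distances from C5, one to its old partner and one to its new partner. The path shows that 2% into the stretch of the path in which the bonds change, the electronic energy at B3LYP-D3(BJ)/def2-SVP in the gas phase stands at 27.0 kcal/mol above the minimum at the reactant end of the path; C5-N9 is 2.30 Å long (bond order 0.03), C5-C4 is 1.64 Å long (0.87).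

The next place to look is the top of the profile, with the same two distances and their bond orders in view. What does C5 still hold of C4 there, and what has it got of N9? In the optimised saddle-point region, 53% into that stretch the energy stands at 65.1 kcal/mol; C5-N9 is 2.21 Å long (bond order 0.25), C5-C4 is 2.33 Å long (0.15). On the question of place, the transition state comes at 53% of the stretch of the path in which the bonds change. As to its character, judged by how far the bond changes have come, the transition state is central.

Now the question of sequence. It is settled by following each bond order from its starting value to its final value and noting where each has covered the middle of its own change. For the bond that is given up, C5-C4 reaches half of its change at 29% of the stretch of the path in which the bonds change. For the bond that is made, C5-N9 reaches half of its change at 74% of that stretch. The verdict on the sequence is that along the path C5-N9 lags behind C5-C4.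

Does the profile have any resting place between the two events? According to the calculation, the path has a single stage.

Finally the height of the climb. The path itself has a 65.1 kcal/mol barrier in electronic energy above the minimum at the reactant end of the path at B3LYP-D3(BJ)/def2-SVP in the gas phase. A single-point energy on the same geometries yields an 80.7 kcal/mol barrier in electronic energy above the minimum at the reactant end of the path at ωB97M-V/def2-TZVP//B3LYP-D3(BJ)/def2-SVP in the gas phase.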